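I read the two reactants as drawn: `C[C@H:6]([O:2]N)[C@H:8]1C[O:1]1` and `C[C@:8]1([C@H:6](C)[O:2]N)C[O:1]1`. Each has a three-membered ring that holds C8 and O1. Next to C8 sits C6, which carries a methyl group and O2, and O2 carries an amino group. The products are `C[C@H:6]1[O:1]C[C@@H:8]1[O:2]N` and `C[C@:8]1([O:2]N)C[O:1][C@@H:6]1C`. Four bonds change. C8-O2 forms. C6-O1 forms. C8-O1 breaks. C6-O2 breaks. The two oxygens swap carbons, and the three-membered ring of the reactant is a four-membered ring in the product. The reacting atoms make a ring of four at the saddle point.

What is changed? The group on C8: hydrogen in one member, methyl in the other. It sits directly on an atom that gives up one bond and takes on another.

What would one expect from that? The forecaster pictured C8 with positive character at the transition state. The forecaster reasoned that a methyl group there would feed electron density into that centre. It reasoned that O2 is tethered and that any penalty for its approach should stay small. The forecaster argued that the extra group should also help ring closure and should lift the reactant. The methyl member was expected to have the lower barrier.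

Now I need energies, and I fix the convention: what follows is electronic energy at B3LYP-D3/TZVP in the gas phase wherever nothing else is named, with each barrier counted from the reactant as the data set optimised it on its own. The energies are the RGD1 data set's own, at B3LYP-D3/TZVP; the set assigned each saddle point to its reaction with a trained classifier and reports no path followed from any of them at a DFT level; bond orders and charges are ours, at B3LYP-D3(BJ)/def2-SVP on the data set's geometries. For the two barriers, the barrier in electronic energy at B3LYP-D3/TZVP in the gas phase (above the reactant as the data set optimised it on its own) of the methyl member and that of the hydrogen member lie 0.7 kcal/mol apart, which counts as about the same. On the two barriers side by side: the blind forecast that the methyl member would have the lower barrier does not hold: the barrier in electronic energy at B3LYP-D3/TZVP in the gas phase (above the reactant as the data set optimised it on its own) for the hydrogen member, 64.5 kcal/mol, and that for the methyl member, 63.8 kcal/mol, are about the same.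

I turn to the saddle points, with one note on terms: the charges are IAO charges and the bond orders are of Wiberg's kind, in the IAO basis, at B3LYP-D3(BJ)/def2-SVP on the data set's geometries. The group stands on C8. I ask about C8-O1. At the transition state of the hydrogen member, C8-O1 is further along than C8-O2, and at the transition state of the methyl member, C8-O1 is further along than C8-O2. Next comes the bond that forms at C8: C8-O2 at the transition state of the hydrogen member, 1.80 Å, is shorter than that bond at the transition state of the methyl member, 1.86 Å. For the charge on that carbon, the charge on C8 at the transition state of the hydrogen member, 0.08 e, is more negative than that at the transition state of the methyl member, 0.23 e. O2 carries -0.38 e on O2 at the transition state of the hydrogen member and -0.40 e on O2 at the transition state of the methyl member.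

Now C6. At the transition state of the hydrogen member, C6-O2 is further along than C6-O1, and at the transition state of the methyl member, C6-O1 is less advanced than C6-O2. For the bond that forms there, C6-O1 at the transition state of the hydrogen member, 2.28 Å, is longer than that bond at the transition state of the methyl member, 2.24 Å. For the rest, the two members are about the same in the C6-O2 distance, the charge on O1 and the charge on C6, all at the transition state. On position, the transition state is central in both members. For the two sides of the step, the reaction energy in electronic energy at B3LYP-D3/TZVP in the gas phase (between the molecules of the two sides, each as the data set optimised it on its own) for the methyl member, 0.3 kcal/mol, is higher than that for the hydrogen member, -1.0 kcal/mol.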